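How far can a group that takes part in no new bond move the barrier of a nitrone cycloaddition? The phenyl member, with the nitrone `C=[N+]([O-])c1ccccc1`, is drawn as `c1ccc([N+:2](=[CH2:5])[O-:8])cc1.C/[CH:9]=[CH:4]\CC#N>>C[C@@H:9]1[O:8][N:2](c2ccccc2)[CH2:5][C@@H:4]1CC#N`. The (methoxycarbonyl)methyl member starts from the nitrone `[CH2:5]=[N+:2]([O-:8])CC(=O)OC` and meets the same alkene, `C/[CH:9]=[CH:4]\CC#N`. In each member C5-C4 forms and O8-C9 forms, while C5-N2 drops to a single bond and C4-C9 drops to a single bond. The atoms O8, N2, C5, C4 and C9 end up in a ring of five atoms.

The one change sits on N2: a phenyl ring in one member, a methylene carrying the ester group in the other. N2 gains no new bond. It stands next to C5 and O8, the two ends of the dipole, and each of these gains one. How high is the barrier in each member? What happens at C5 and O8 in the two transition states? What follows is electronic energy at ωB97M-V/def2-TZVP on geometries from B3LYP-D3(BJ)/def2-SVP in the gas phase, with each barrier counted from the separated molecules, wherever nothing else is named. Going from the phenyl member to the (methoxycarbonyl)methyl member raises the barrier in electronic energy above the separated molecules at ωB97M-V/def2-TZVP//B3LYP-D3(BJ)/def2-SVP in the gas phase by 3.2 kcal/mol, from 7.7 kcal/mol to 10.9 kcal/mol.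

Each transition state is endo, with methyl as the reference group, and its reacting atoms form a ring of five atoms. Charges are IAO charges and bond orders are Wiberg bond orders in the IAO basis, at B3LYP-D3(BJ)/def2-SVP. How far have the bonds come at this point? On the position along the path, the transition state is early in both members. The two bonds at the ends of the dipole come as a pair. For the ester-bearing member, C5-C4 and O8-C9 are about equally far along at the transition state of the (methoxycarbonyl)methyl member. Set side by side, the two members are about the same in the share of its change in bond order that C5-C4 has made, the share of its change in bond order that O8-C9 has made, the charge on C5, the charge on C4 and the charge on C9, all at the transition state.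

O8 carries the formal negative charge in each nitrone and is bonded directly to N2. The charge on O8 at the transition state of the phenyl member, -0.46 e, is more negative than that at the transition state of the (methoxycarbonyl)methyl member, -0.43 e.

Where does the step end? Both products are neutral rings, with N2 joined to C5 and O8 by single bonds. The reaction energy in electronic energy between the separate, relaxed molecules of the two sides at ωB97M-V/def2-TZVP//B3LYP-D3(BJ)/def2-SVP in the gas phase for the phenyl member, -40.8 kcal/mol, is lower than that for the (methoxycarbonyl)methyl member, -39.1 kcal/mol. Last, the barrier in electronic energy above the separated molecules at B3LYP-D3(BJ)/def2-SVP in the gas phase for the (methoxycarbonyl)methyl member, 2.7 kcal/mol, is higher than that for the phenyl member, 1.3 kcal/mol.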